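Let us put the ring on the board and read it slowly. The reactant `COC(=O)[C:12]1=[CH:7][CH:4]=[C:2](C)[CH2:5][CH2:10]1` is a six-membered ring of carbons. C12-C7 and C4-C2 are drawn double, and the ester group sits on C12 while the methyl group sits on C2. C10 is the ring neighbour of C12, and C5 is the ring neighbour of C2, so each substituted carbon stands next to one of the two saturated ring carbons. C5 and C10 are bonded to each other, and they carry the hydrogens we care about: H5 on C5 and H10 on C10. Each of these ring carbons carries a second hydrogen, and that one stays on the ring. The other partner, `[CH2:13]=[CH2:6]`, is just C13 and C6, joined by a double bond, with hydrogens as their only substituents.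

The whole change as drawn is `COC(=O)[C:12]1=[CH:7][CH:4]=[C:2](C)[CH2:5][CH2:10]1.[CH2:13]=[CH2:6]>>COC(=O)[c:12]1[cH:7][cH:4][c:2](C)[cH:5][cH:10]1.[CH3:13][CH3:6]`.

As drawn, from left to right, this step is a transfer of two hydrogens from a dihydroarene to an alkene, drawn as one step.

Reading the two sides against each other, we see that two bonds form, H5-C13 and H10-C6, and two break, H5-C5 and C10-H10. C13-C6 drops to a single bond. On the right stand `COC(=O)c1ccc(C)cc1` and `CC`.

We need two conventions on the board. Energies are given in electronic energy at B3LYP-D3(BJ)/def2-SVP in the gas phase and a barrier is counted from the complex of the two partners, unless something else is named. Charges are IAO charges and bond orders are Wiberg bond orders in the IAO basis.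

We start with H5 and H10 and the four carbons around them: C5, C10, C13 and C6. At 6% of the stretch of the path in which the bonds change, the electronic energy at B3LYP-D3(BJ)/def2-SVP in the gas phase is 10.4 kcal/mol above the complex of the two partners, with H5-C13 at 1.95 Å (bond order 0.05), H10-C6 at 1.95 Å (0.05), H5-C5 at 1.11 Å (0.88), C10-H10 at 1.10 Å (0.88).

Where does the transition state lie on this stretch? 53% of the stretch of the path in which the bonds change lies before the transition state. And how far have the bond changes come there? Judged by how far the bond changes have come at the transition state, 41% on average (under 40% early, over 60% late), the transition state is central; the per cent of the stretch says where it lies on the way, which is another measure.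

How high is that saddle point? The calculation gives a barrier of 26.5 kcal/mol above the complex of the two partners, in electronic energy at B3LYP-D3(BJ)/def2-SVP in the gas phase. Beside it stands a barrier of 36.4 kcal/mol above the complex of the two partners, in electronic energy at ωB97M-V/def2-TZVP//B3LYP-D3(BJ)/def2-SVP in the gas phase.

Do the two ring bonds to hydrogen change one after the other, or in the same movement? Along the path H5-C5 and C10-H10 change together. And what of H5-C13 and H10-C6, the two new bonds on the partner? Along the path H5-C13 and H10-C6 change together. How does H5 stand between its two carbons at the transition state? H5-C5 and H5-C13 are about equally far along at the transition state. The path has a single stage.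

Past the saddle point we return to H5 and H10 and the same four carbons. At 74% of the stretch of the path in which the bonds change, the electronic energy at B3LYP-D3(BJ)/def2-SVP in the gas phase is 0.0 kcal/mol above the complex of the two partners, with H5-C13 at 1.12 Å (bond order 0.83), H10-C6 at 1.12 Å (0.82), H5-C5 at 1.67 Å (0.13), C10-H10 at 1.64 Å (0.14). The path goes on beyond the point at 74% of that stretch: the energy there is still 40.9 kcal/mol above the minimum at the product end of the path. The step as a whole has a -40.9 kcal/mol reaction energy between the minima at the two ends of the path, in electronic energy at B3LYP-D3(BJ)/def2-SVP in the gas phase.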